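In `C[C:7](=[CH2:5])[C-:9](c1cccc(C#N)c1)[N+:3](C)=[CH2:6]` the carbon C9 bears the formal negative charge and carries an aryl ring with a cyano group in the meta position. C9 is bonded on one side to N3, which has a methyl group and the formal positive charge, and on the other side to C7, which also has a methyl group. The two ends of the chain, C5 and C6, are bare methylene carbons, each joined by a drawn double bond to its neighbour.

The step as drawn is `C[C:7](=[CH2:5])[C-:9](c1cccc(C#N)c1)[N+:3](C)=[CH2:6]>>C[C:7]1=[C:9](c2cccc(C#N)c2)[N:3](C)[CH2:6][CH2:5]1`. As drawn, from left to right, this step is a 1,5-electrocyclisation of a C-vinyl azomethine ylide.

One new bond appears in the drawing: C6-C5 forms, and a five-membered ring of C5, C6, N3, C9 and C7 closes. The double bonds shift with it. N3-C6 drops to a single bond, C7-C5 drops to a single bond, and C9-C7 rises to a double bond. The nitrogen keeps its methyl group, and the aryl ring stays on C9, now a ring carbon.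

Several questions are open from here, and the quantities used to answer them need defining. Here, by bond order is meant the Wiberg bond order in the IAO basis, by charge the IAO charge, at B3LYP-D3(BJ)/def2-SVP. How far apart are the two methylene ends at the saddle point? How much of the new bond exists there, and where do the three shifting bonds stand? Does the charge on either end change on the way there?

The optimised saddle point has a C6-C5 distance of 2.47 Å at the transition state, to be set beside a C6-C5 distance of 1.54 Å at the product end of the path. The new bond there carries a C6-C5 bond order of 0.38 at the transition state, and C6-C5 has made 29% of its change in bond order. This is an early transition state. The three shifting bonds of the chain carry a C9-C7 bond order of 1.38 at the transition state, an N3-C6 bond order of 1.34 and a C7-C5 bond order of 1.48.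

Turning to the two ends, C6 carries -0.32 e on C6 at the reactant end of the path and -0.23 e on C6 at the transition state. At C5 the calculation has -0.36 e on C5 at the reactant end of the path and -0.36 e on C5 at the transition state. The path has a single stage.

How high is the crossing, and where does the step end? The setting, unless another is named: free energy (low modes after Grimme, 1 atm), ωB97M-V/def2-TZVP//B3LYP-D3(BJ)/def2-SVP, the gas phase, with a barrier measured from the reactant at its lowest located minimum. In the calculation, reaching the saddle point takes a barrier of 10.9 kcal/mol at ωB97M-V/def2-TZVP//B3LYP-D3(BJ)/def2-SVP in the gas phase, in free energy (low modes after Grimme, 1 atm), above the reactant at its lowest located minimum. The computed step ends with a -47.4 kcal/mol reaction energy at ωB97M-V/def2-TZVP//B3LYP-D3(BJ)/def2-SVP in the gas phase, in free energy (low modes after Grimme, 1 atm), between the reactant and the product, each at its lowest located minimum.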